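A forecaster had the structures, the bonds that change, the level, the medium and the question, but no number of the calculation. The reaction before it was this: `[cH:1]1[cH:3]c2c(C(=O)N(C2=O)[C@@H]2CCC(NC2=O)=O)c(Nc2ccc(cc2)O)[cH:4]1.[CH3:6]>>c1c(N[C]2C3C(=O)N(C(=O)C=3[CH:3]=[CH:1][C@H:4]2[CH3:6])[C@H]2C(=O)NC(=O)CC2)ccc(c1)O`. What happens here is an addition of a small carbon radical to a carbon of a six-membered aromatic ring. The substrate has a five-membered imide ring fused to the six-membered ring that reacts, and the two imide carbonyl groups stand on the ring-fusion carbons. C4 bears a hydrogen and stands next to the ring carbon that bears the arylamino group. The new bond C4-C6 forms to the carbon of the methyl radical. In the product as drawn, C4 is a saturated carbon bearing the methyl group, C3-C1 is a double bond, C1-C4 is a single bond, and the carbon bearing nitrogen carries the unpaired electron.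

The forecaster pictured that electron spread over the carbon bearing nitrogen, the ring-fusion carbons and C1, but it was mistaken to include both fusion carbons, as resonance reaches only the one next to C3. From that picture it reasoned that the nitrogen lone pair and the two carbonyl groups would stabilise the adduct. The forecaster argued that the electron-poor imide should suit the mildly nucleophilic methyl radical, and it thought that the amino group would offset part of that benefit. This ring should react somewhat more easily than plain benzene. Joining two species into one should cost translational and rotational entropy, and that loss should add to the electronic barrier. The forecaster concluded that the free energy barrier would be almost entirely entropic in origin. It reasoned that the new carbon-carbon bond should more than repay the cost to the ring, so the transition state should be early. The forecaster inferred that the forming C4-C6 bond would remain long, and it thought that the activated ring might lengthen it very slightly.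

In what follows, gas-phase free energy (low modes after Grimme, at 298 K and 1 atm) is meant, measured from the isolated molecules. The energies and coordinates were computed with a neural network potential, OrbMol v2. The calculation shows a barrier that comes to 16.5 kcal/mol. The blind guess of 15.0 kcal/mol for the barrier lay 1.5 kcal/mol too low. The step as a whole has a reaction energy of -11.8 kcal/mol between the separated, relaxed molecules of the two sides. One starting conformer underlies the barrier.

Now the geometry. Inside the ring, the optimised structures have a C1-C4 distance of 1.38 Å at the reactant end and C3-C1 measuring 1.40 Å at the path's start. Next come C1-C4 measuring 1.40 Å at the saddle point and C3-C1 measuring 1.39 Å at the saddle point. Then come C1-C4 measuring 1.50 Å in the path's last minimum and C3-C1 measuring 1.35 Å in the path's last minimum. The bond to the methyl carbon has C4-C6 at 1.54 Å at the path's end and C4-C6 measuring 2.26 Å at the transition state. The forecast of 2.30 Å for C4-C6 lay 0.04 Å too long. The potential imitates ωB97M-V with def2-TZVPD. One shift fitted to DFT on steps of this kind raised the energy of the separated reactants by four tenths of a kcal/mol.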